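In `CCOC(=O)[C:8]#[CH:2].C[S:1][OH:6]>>CCOC(=O)[C:8](=[CH2:2])[S@:1](C)=[O:6]`, the ester group stands on C8, one end of the triple bond, a single hydrogen stands on the other end, C2, and the methyl group stands on S1 of the sulfenic acid, next to O6, which carries H6. The step drawn here, read from left to right, is a syn addition of a sulfenic acid to an alkyne over five centres, giving the vinyl sulfoxide. The left side holds two molecules, the alkyne `[CH:2]#[C:8]C(=O)OCC` and the sulfenic acid `C[S:1][OH:6]`; the right side holds one, the vinyl sulfoxide `[CH2:2]=[C:8](C(=O)OCC)[S@:1](C)=[O:6]`. Two bonds form on the product side: C8-S1, which joins the sulfur of the acid to the alkyne carbon bearing the ester group, and C2-H6, which places the acid's hydrogen on the terminal carbon. One bond is lost, O6-H6. C2-C8, a triple bond in the alkyne, is drawn as a double bond in the product, with C2 as a methylene end that holds the former H6 and the hydrogen it carried in the alkyne. The link between the sulfur and O6, single in the acid, is drawn double in the product, and O6 holds no hydrogen there. S1 has two neighbours in the acid and three in the product, where the drawing gives it one defined configuration. Neither side carries a formal charge. In this class two molecules become one; geometries, harmonic frequencies and energies are all computed at B3LYP-D3(BJ)/def2-SVP in the gas phase; for both reaction energies the reactant side's energy is taken off the product side's: a difference between the separate, relaxed molecules of the two sides; free energies are for ideal gases at 298.15 K, each species at 1 atm. This step has an electronic reaction energy of -33.6 kcal/mol; in free energy it stands at -18.1 kcal/mol: a correction of +15.5 kcal/mol. Two molecules end as one, so free motion has turned into vibration: the entropy term alone comes to +13.4 kcal/mol; the rest of the correction, +2.1 kcal/mol, is zero-point energy and thermal enthalpy. Over all 22,021 computed steps in which two molecules become one, whatever their class, none larger than 28 non-hydrogen atoms, the corrections have their median at +18.1 kcal/mol; +16.1 kcal/mol to +19.7 kcal/mol holds four in five; where no class is known, add 18.1 kcal/mol to the electronic reaction energy and keep a margin of 2.0 kcal/mol. That count is mostly of cycloadditions, though, and a whole class of any kind can lie outside its margin, often at about 15 kcal/mol. For the 289 steps counted in this class alone the correction has a median of +15.2 kcal/mol and spans +14.0 kcal/mol to +16.5 kcal/mol in four cases of five; the step told here stands inside that range. Knowing the class sharpens the estimate: add 15.2 kcal/mol to the electronic reaction energy of a further step to reach the one in free energy, margin 1.3 kcal/mol (how far that range reaches from its median); neither margin says how accurate a reaction energy is at this level: each measures the spread of the correction. For this step the count of molecules alone leads to -15.5 kcal/mol, the calculation to -18.1 kcal/mol: a gap of 2.6 kcal/mol, outside the count's margin of 2.0 kcal/mol. By the class's median, -33.6 kcal/mol plus 15.2 kcal/mol, the estimate for this step is -18.4 kcal/mol: a gap of 0.3 kcal/mol to the computed -18.1 kcal/mol, inside the class's margin of 1.3 kcal/mol; here the class's rule comes nearer.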